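Look at the drawings with me and start with the ring `C[c:3]1[n:10][cH:6][cH:5][n:8][n:11]1`. It has six ring atoms, three of them nitrogen. C3 carries the methyl group and sits between N10 and N11. C5 carries a hydrogen, with N8 on one side and C6 on the other. Where do C3 and C5 stand relative to each other? Straight across the ring: one way round runs over N10 and C6, the other over N11 and N8. Now the partner, `C[C:7](C1CC1)=[CH2:2]`. C7 carries a methyl group and a cyclopropyl group, and C2 is a methylene end.

What does the reaction do with them? The whole change is `C[c:3]1[n:10][cH:6][cH:5][n:8][n:11]1.C[C:7](C1CC1)=[CH2:2]>>C[C@:3]12[N:10]=[CH:6][C@H:5]([N:8]=[N:11]1)[CH2:2][C@@:7]2(C)C1CC1`. Two bonds form, C3-C7 and C5-C2, and the two alkene carbons become a new bridge across the ring. The substituted carbon of the ring meets the substituted carbon of the alkene, and the two unsubstituted ends meet each other. In the product `C[C@@:3]12[N:10]=[CH:6][C@@H:5]([CH2:2][C@@:7]1(C)C1CC1)[N:8]=[N:11]2`, C7-C2 drops to a single bond, N11-N8 rises to a double bond, and N10-C6 rises to a double bond. C3 and C5 are now joined by three bridges of two atoms each. Nothing leaves in this step: the product holds every atom of both partners, and the cyclopropyl ring stands in it as drawn.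

Two conventions for what comes next. Throughout, energies are given in electronic energy at B3LYP-D3(BJ)/def2-SVP in the gas phase, unless something else is named, and a barrier is counted from the complex of the two partners. Also, by bond order is meant the Wiberg bond order in the IAO basis, by charge the IAO charge.

So what is open? Where along the path does the transition state lie, and how high is it? Do the bonds change in one stage or in separate stages? And which of the two new bonds has come further at the transition state?

Let us walk the path from the reactant end. Keep your eye on the two gaps that have to close, C3 to C7 and C5 to C2. At 26% of the stretch of the path in which the bonds change the electronic energy at B3LYP-D3(BJ)/def2-SVP in the gas phase is 20.2 kcal/mol above the complex of the two partners, with C3-C7 at 2.58 Å (bond order 0.11), C5-C2 at 2.27 Å (0.19).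

Now move on to the top of the climb. Where is it? The transition state lies at 49% of the stretch of the path in which the bonds change. What does that make it? Judged by how far the bond changes have come, the transition state is central. And how high is it? The calculation finds a barrier in electronic energy above the complex of the two partners at B3LYP-D3(BJ)/def2-SVP in the gas phase that comes to 26.2 kcal/mol. Right beside it stands a barrier in electronic energy above the complex of the two partners at ωB97M-V/def2-TZVP//B3LYP-D3(BJ)/def2-SVP in the gas phase that comes to 28.8 kcal/mol.

Stay at the saddle point and compare the two new bonds. Which has come further? C5-C2 is further along than C3-C7 at the transition state. And where does each bond pass its midpoint? C5-C2 is half changed at 48% of the stretch of the path in which the bonds change, and C3-C7 is half changed at 64% of that stretch. One event, then, or several? Along the path the bonds change in one stage.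

Finally, go to the product end of the stretch and read the same two distances once more. At 97% of the stretch of the path in which the bonds change the electronic energy at B3LYP-D3(BJ)/def2-SVP in the gas phase is 4.4 kcal/mol above the complex of the two partners, with C3-C7 at 1.80 Å (bond order 0.80), C5-C2 at 1.57 Å (0.93).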